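`c1(ccc(C(F)(F)F)cc1)-c1oc(nn1)NC(=O)c1ccc(S(=O)(=O)[N:2]2[CH2:6][CH2:7][CH2:3][C@H:1]([CH2:4]2)[CH3:5])cc1`

Look first at what the ring carries: a sulfonyl group sits on N2, and the methyl C5 sits on C1, with C4 as the one carbon between them. The sulfonyl sulfur also holds a benzene ring, which leads through an amide to an oxadiazole ring and a second benzene ring bearing a trifluoromethyl group.

`c1(ccc(C(F)(F)F)cc1)-c1oc(nn1)NC(=O)c1ccc(S(=O)(=O)[N:2]2[CH2:6][CH2:7][CH2:3][C@H:1]([CH2:4]2)[CH3:5])cc1`

Follow the ring around its bonds: C1-C4-N2-C6-C7-C3. Your question, how much it costs this ring to move, comes down to a single step. The step is a piperidine ring passing out of its chair. In the chair, C5 on C1 is equatorial. A chair lies at the start and a twist-boat at the end. A neural network potential named OrbMol v2 produced the structures and energies.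

The forecaster began from the all-carbon parent ring, whose cost of leaving the chair and whose twist-boat energy set the baseline. The sulfonyl group was taken to make N2 fairly flat, though less so than an amide nitrogen, with bonds to C4 and C6 shorter than carbon-carbon bonds. That flatter nitrogen, the forecaster reasoned, had a softer torsional profile around N2-C4 and N2-C6 and paid less for eclipsing, which pushed both the barrier and the end energy a little under the carbocyclic values. The methyl C5 started in the favoured equatorial position, away from direct contact with the sulfonyl oxygens, and C1 could keep it pseudo-equatorial in the twist-boat, adding only a little, perhaps somewhat more where torsions around C1 were forced toward eclipsing. The sulfonyl group was judged able to rotate and re-pyramidalise, following the ring without penalty. The distant oxadiazole amide and trifluoromethyl aryl portion counted as spectators, though gas-phase dispersion contacts could nudge the energy. On those grounds the forecaster committed to a barrier and a twist-boat energy just beneath those of the parent ring.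

Now set that reasoning beside the calculation. Barriers count from the starting form, in gas-phase electronic energy, save where noted. The ring meets a barrier of 10.5 kcal/mol in electronic energy. The path was traced from a single starting conformer. The guess for the barrier in electronic energy, 10.0 kcal/mol, proved 0.5 kcal/mol too low.

Turn next to the end of the step. The step ends 4.6 kcal/mol above its start in electronic energy. The forecast of 5.2 kcal/mol for the end minus the start in electronic energy lay 0.6 kcal/mol too high. The twist-boat faces a barrier of 5.9 kcal/mol in electronic energy for the way back.

Vibrational terms give 10.5 kcal/mol as the free energy of activation at 298 K (Grimme's treatment of low modes). In free energy at 298 K, the end minus the start is 4.7 kcal/mol. The potential aims to copy ωB97M-V/def2-TZVPD.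

Two geometric readings complete the picture of the ring along this path. At the top of the barrier the angle sum at N2 comes to 354°; it is about 355° in the chair and about 355° in the twist-boat. At the top of the barrier the ring's puckering amplitude comes to 0.51 Å; it is 0.54 Å in the chair and 0.74 Å in the twist-boat. The other chair lies beyond this step and was not computed.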